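`CC[C:7](C)=[N+:1]=[N-:2].c1csc([C:8]#[CH:5])c1`

The ring in which the bonds change has five members: C7, N1, N2, C5 and C8. Three of them come from the diazo compound `CC[C:7](C)=[N+:1]=[N-:2]`, where C7 carries an ethyl and a methyl group and is drawn with a double bond to N1, which bears the formal positive charge; N2, the terminal nitrogen, bears the negative one. The other two atoms come from the alkyne `c1csc([C:8]#[CH:5])c1`, in which C8 is attached to the thiophene ring and C5 is the terminal carbon with its hydrogen. The product `CC[C@@:7]1(C)[N:1]=[N:2][CH:5]=[C:8]1c1cccs1` is a five-membered heterocycle. C7 has become a quaternary stereocentre, and C8 still carries the thienyl group.

Reading the two sides against one another gives the list of changes. C7-C8 forms and N2-C5 forms; these are the two new bonds that close the ring. C7-N1 drops to a single bond. The triple bond C8-C5 of the alkyne is drawn as a double bond in the product. No bond of the drawn structures is broken outright.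

The drawn structures leave several matters open, and this discussion treats them as questions for the calculation. Does the path pass through one stage or through an intermediate? Where on it does the transition state lie? How far has each of the two new bonds come at that point? And how high is the barrier?

Two conventions are needed for what comes next. For the bonding, by bond order is meant the Wiberg bond order in the IAO basis. For the energies, what follows is electronic energy at B3LYP-D3(BJ)/def2-SVP in the gas phase wherever nothing else is named, with each barrier counted from the complex of the two partners.

On the shape of the profile, the path runs in one stage. The location of the saddle point is then a matter of position within that single passage: the transition state lies at 32% of the stretch of the path in which the bonds change, and judged by how far the bond changes have come, the transition state is early. What there is to look at in the molecule at this point is the pair of contacts between the termini of the diazo unit and the two alkyne carbons. According to the computed path, 32% into the stretch of the path in which the bonds change, the electronic energy at B3LYP-D3(BJ)/def2-SVP in the gas phase stands at 15.1 kcal/mol above the complex of the two partners; C7-C8 is 2.37 Å long (bond order 0.24), N2-C5 is 2.18 Å long (0.31). On the relative progress of the two contacts the computation is explicit: at the transition state, N2-C5 and C7-C8 are about equally far along.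

The height of this point is the barrier of the step, and it is available from two treatments of the same geometry. The path's own value is a barrier of 15.1 kcal/mol in electronic energy above the complex of the two partners at B3LYP-D3(BJ)/def2-SVP in the gas phase. The single-point evaluation yields a barrier of 16.5 kcal/mol in electronic energy above the complex of the two partners at ωB97M-V/def2-TZVP//B3LYP-D3(BJ)/def2-SVP in the gas phase.

Beyond the saddle point the same two distances remain the quantities to watch, and a marker of progress exists for each. In the calculation, C7-C8 reaches half of its change at 51% of the stretch of the path in which the bonds change. Likewise, N2-C5 reaches half of its change at 51% of that stretch.

What remains is to inspect the ring on the product side of the path, with attention again to the two closing contacts and to the energy relative to the complex. There, 77% into the stretch of the path in which the bonds change, the electronic energy at B3LYP-D3(BJ)/def2-SVP in the gas phase stands at 16.9 kcal/mol below the complex of the two partners; C7-C8 is 1.83 Å long (bond order 0.79), N2-C5 is 1.71 Å long (0.87).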